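In `CO/[CH:5]=[CH:3]/[CH:2]=[CH2:7].O=C1C=CC(=O)[CH:4]=[C:1]1F>>CO[C@@H:5]1[CH:3]=[CH:2][CH2:7][C@H:4]2C(=O)C=CC(=O)[C@@:1]12F`, a methoxy group sits on C5, one terminus of the diene, and the other terminus, C7, is a methylene end. In the partner, a double bond joins C4 and C1 inside a six-membered ring that holds two carbonyl groups. C1 bears fluorine and is bonded to one carbonyl carbon, while C4 bears hydrogen and is bonded to the other. As drawn, from left to right, this step is a Diels-Alder reaction. Two bonds form, C7-C4 and C5-C1, and a new six-membered ring closes through C5, C3, C2, C7, C4 and C1. C2-C3 rises to a double bond, while C3-C5, C7-C2 and C4-C1 each drop to a single bond. The transition state is exo, its reacting atoms forming a ring of six atoms.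

From these structures one would expect the methoxy group on C5 to push electron density into the diene and to narrow the gap between the frontier orbitals. The forecaster reasoned that the double bond between the two carbonyl groups should make this partner electron-poor. Lone-pair donation from the fluorine on C1 was thought to cancel part of that activation. The forecaster expected a fairly easy addition all the same. The forecaster reasoned that trading two carbon-carbon pi bonds for two sigma bonds should make the step strongly downhill, and it expected the new quaternary carbon bearing fluorine and the ring fusion to cost a little.

The level is ωB97M-V/def2-TZVP//B3LYP-D3(BJ)/def2-SVP in the gas phase, the energies are given in electronic energy and a barrier is counted from the separated molecules, unless something else is named. The saddle point stands at a 15.7 kcal/mol barrier in electronic energy above the separated molecules at ωB97M-V/def2-TZVP//B3LYP-D3(BJ)/def2-SVP in the gas phase. As to the climb, the blind forecast of 14.0 kcal/mol for the barrier in electronic energy above the separated molecules at ωB97M-V/def2-TZVP//B3LYP-D3(BJ)/def2-SVP in the gas phase came out 1.7 kcal/mol too low, which counts as a hit. The minimum at the reactant end offers a second starting point, and from it the calculation gives a 20.6 kcal/mol barrier in electronic energy above the complex of the two partners at ωB97M-V/def2-TZVP//B3LYP-D3(BJ)/def2-SVP in the gas phase. Counted from the complex of the two partners the barrier in electronic energy at B3LYP-D3(BJ)/def2-SVP in the gas phase is 9.8 kcal/mol higher than counted from the separated molecules. One caution: in a basis of this size each partner borrows the other's basis functions once the two are close, which lowers the complex and the transition state by a few kcal/mol against the separated molecules (basis-set superposition). The next question concerns the method, with the geometries kept as they are.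

One set of structures, the saddle point and the minima on both sides as optimised at B3LYP-D3(BJ)/def2-SVP, gives a barrier in electronic energy above the separated molecules in the gas phase of 7.9 kcal/mol at B3LYP-D3(BJ)/def2-SVP, 19.8 kcal/mol at B3LYP/6-31G(d), 7.9 kcal/mol at B3LYP-D3(BJ)/6-31G(d), 12.6 kcal/mol at B3LYP-D3(BJ)/def2-TZVP and 15.7 kcal/mol at ωB97M-V/def2-TZVP. Measured against the level of the geometries, from B3LYP-D3(BJ)/def2-SVP to B3LYP/6-31G(d)//B3LYP-D3(BJ)/def2-SVP the barrier, counted from the separated molecules, rises by 11.9 kcal/mol; both barriers are in electronic energy in the gas phase. In the second comparison, from B3LYP-D3(BJ)/def2-SVP to B3LYP-D3(BJ)/6-31G(d)//B3LYP-D3(BJ)/def2-SVP the barrier, counted from the separated molecules, moves by 0.0 kcal/mol: the two values count as about the same; both barriers are in electronic energy in the gas phase. In the third comparison, from B3LYP-D3(BJ)/def2-SVP to B3LYP-D3(BJ)/def2-TZVP//B3LYP-D3(BJ)/def2-SVP the barrier, counted from the separated molecules, rises by 4.7 kcal/mol; both barriers are in electronic energy in the gas phase.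

The path ends in the product. The step has a reaction energy that comes to -34.0 kcal/mol in electronic energy between the minima at the two ends of the path at ωB97M-V/def2-TZVP//B3LYP-D3(BJ)/def2-SVP in the gas phase. The same step shows a reaction energy that comes to -26.6 kcal/mol in electronic energy between the minima at the two ends of the path at B3LYP-D3(BJ)/def2-SVP in the gas phase. The two sides have a reaction energy that comes to -38.9 kcal/mol in electronic energy between the separate, relaxed molecules of the two sides at ωB97M-V/def2-TZVP//B3LYP-D3(BJ)/def2-SVP in the gas phase. The blind forecast of -32.0 kcal/mol for the reaction energy in electronic energy between the separate, relaxed molecules of the two sides at ωB97M-V/def2-TZVP//B3LYP-D3(BJ)/def2-SVP in the gas phase came out 6.9 kcal/mol too high.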